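Note to self: read the drawing before touching any number. In `FC(F)[CH2:6][OH:9]` the carbon C6 carries a difluoromethyl group, the hydroxyl O9-H9 and the hydrogen H6. In `Fc1c(F)c(F)c([C:8](C(F)F)=[O:3])c(F)c1F` the carbonyl carbon C8, double-bonded to O3, carries a pentafluorophenyl ring and a difluoromethyl group. The whole reaction as drawn is `FC(F)[CH2:6][OH:9].Fc1c(F)c(F)c([C:8](C(F)F)=[O:3])c(F)c1F>>FC(F)[CH:6]=[O:9].Fc1c(F)c(F)c([C@H:8](C(F)F)[OH:3])c(F)c1F`. Reading both sides, H6-C8 and H9-O3 form, and H6-C6 and O9-H9 break. C6-O9 rises to a double bond and C8-O3 drops to a single bond.

The step drawn here, read from left to right, is an uncatalysed transfer of two hydrogens from an alcohol to a carbonyl group.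

The forecaster reasoned that a hydride would have to move between two carbons during the relay of a proton between two oxygens. It expected charge separation and cost from that cyclic arrangement. The forecaster reasoned that the two groups on C8 would make that carbon very electrophilic and cheapen the hydride's arrival. The difluoromethyl group on C6 was thought to make that carbon a poorer hydride donor and the hydroxyl a better proton donor. For the reaction energy, the forecaster reasoned that the two groups on C8 would destabilise the carbonyl of the ketone. The aldehyde formed from the alcohol should pay a cost of its own from its difluoromethyl group. The forecaster concluded that the step would run downhill overall.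

Now the calculation. Energies are given in electronic energy at ωB97M-V/def2-TZVP//B3LYP-D3(BJ)/def2-SVP in the gas phase and a barrier is counted from the separated molecules, unless something else is named. The saddle point stands at a barrier of 31.1 kcal/mol in electronic energy above the separated molecules at ωB97M-V/def2-TZVP//B3LYP-D3(BJ)/def2-SVP in the gas phase. The blind forecast of 40.0 kcal/mol for the barrier in electronic energy above the separated molecules at ωB97M-V/def2-TZVP//B3LYP-D3(BJ)/def2-SVP in the gas phase lies 8.9 kcal/mol over the calculated value.

Next, the kind of energy. Zero-point energy is the vibrational energy a molecule keeps even in its lowest state, which the bare electronic energy leaves out. Including it brings a barrier of 27.3 kcal/mol in electronic energy with zero-point energy above the separated molecules at ωB97M-V/def2-TZVP//B3LYP-D3(BJ)/def2-SVP in the gas phase. Enthalpy comes next, with a barrier of 26.8 kcal/mol in enthalpy above the separated molecules at ωB97M-V/def2-TZVP//B3LYP-D3(BJ)/def2-SVP in the gas phase. Moving on to free energy, the step shows a barrier of 40.3 kcal/mol in free energy (harmonic, 1 atm) above the separated molecules at ωB97M-V/def2-TZVP//B3LYP-D3(BJ)/def2-SVP in the gas phase. Handling the low modes differently brings a barrier of 41.5 kcal/mol in free energy (low modes after Grimme, 1 atm) above the separated molecules at ωB97M-V/def2-TZVP//B3LYP-D3(BJ)/def2-SVP in the gas phase. Switching the standard state gives a barrier of 38.4 kcal/mol in free energy (harmonic, 1 M) above the separated molecules at ωB97M-V/def2-TZVP//B3LYP-D3(BJ)/def2-SVP in the gas phase. With both switches made, the figure is a barrier of 39.6 kcal/mol in free energy (low modes after Grimme, 1 M) above the separated molecules at ωB97M-V/def2-TZVP//B3LYP-D3(BJ)/def2-SVP in the gas phase.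

All of that was counted from the separated molecules. The second zero is the complex that the two molecules form at the reactant end of the path. From that complex the step has a barrier of 37.9 kcal/mol in electronic energy above the complex of the two partners at ωB97M-V/def2-TZVP//B3LYP-D3(BJ)/def2-SVP in the gas phase. The same zero gives a barrier of 35.0 kcal/mol in free energy (harmonic, 1 M) above the complex of the two partners at ωB97M-V/def2-TZVP//B3LYP-D3(BJ)/def2-SVP in the gas phase. Counted from the complex of the two partners the barrier in electronic energy at B3LYP-D3(BJ)/def2-SVP in the gas phase is 11.2 kcal/mol higher than counted from the separated molecules. Keep basis-set superposition in mind: with a double-zeta basis, partners that sit close use each other's basis functions, so the complex and the saddle point both come out a few kcal/mol too low relative to the separated molecules.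

Last, where the step leads. The path has a reaction energy that comes to 1.1 kcal/mol in electronic energy between the minima at the two ends of the path at ωB97M-V/def2-TZVP//B3LYP-D3(BJ)/def2-SVP in the gas phase. The two sides have a reaction energy that comes to -0.1 kcal/mol in electronic energy between the separate, relaxed molecules of the two sides at ωB97M-V/def2-TZVP//B3LYP-D3(BJ)/def2-SVP in the gas phase. The blind forecast of -4.0 kcal/mol for the reaction energy in electronic energy between the separate, relaxed molecules of the two sides at ωB97M-V/def2-TZVP//B3LYP-D3(BJ)/def2-SVP in the gas phase lies 3.9 kcal/mol under the calculated value.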